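What sits on the reacting atoms of `CC[C:7](C)=[N+:3]=[N-:5].CC(=O)O[CH:9]=[CH2:8]>>CC[C@@:7]1(C)[N:3]=[N:5][CH2:8][C@@H:9]1OC(C)=O`? In the diazo compound, C7 bears a methyl group and an ethyl group and carries no hydrogen. A double bond joins C7 to N3, which has the formal positive charge, and a second double bond joins N3 to the terminal N5, which has the formal negative charge. In the alkene, C9 bears one hydrogen and the oxygen of an acetate group, and C8 is a methylene end with two hydrogens.

The step drawn here, read from left to right, is a 1,3-dipolar cycloaddition of a diazo compound to an alkene.

Which atoms meet? Two bonds form: C7-C9 joins the carbon with the methyl and ethyl groups to the carbon with the acetate oxygen, and N5-C8 joins the terminal nitrogen to the methylene end.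

What becomes of the bonds already present? C7-N3 drops to a single bond, and C9-C8 drops to a single bond. N3-N5 is drawn as a double bond on both sides of the arrow. No bond breaks as drawn.

What shape do the reacting atoms take at the saddle point? There C7, N3, N5, C8 and C9 form a ring of five atoms.

What is new in the product? A ring now runs through C7, C9, C8, N5 and N3, and the formal charges are gone from both nitrogens. C7 and C9 are each drawn as a stereocentre: C7 bears the methyl and ethyl groups, and C9 bears the acetate oxygen and its hydrogen. C8 is now a ring methylene group.

Barriers from the separated molecules, in electronic energy, in the gas phase, on geometries optimised at B3LYP-D3(BJ)/def2-SVP. -9.4 kcal/mol: by so much this step's barrier moves from B3LYP/def2-SVP, 17.0 kcal/mol, to B3LYP-D3(BJ)/def2-SVP, 7.6 kcal/mol. The 633 steps of its class computed alike show -8.4 kcal/mol in the median for that change, eight of ten between -10.2 kcal/mol and -6.8 kcal/mol: this step lies inside that span. The barrier at B3LYP/def2-SVP with the class's median added came within 1.8 kcal/mol of the barrier at B3LYP-D3(BJ)/def2-SVP in eight of ten or more of these steps: allow for as much on a next step of the class. For this step too the sum came within the allowance: 8.6 kcal/mol, 1.0 kcal/mol from its barrier at B3LYP-D3(BJ)/def2-SVP.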